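The drawing comes first: `CC(=O)O[C:6]([CH:7]=[CH2:9])=[CH2:8].c1cc(C[CH:4]=[O:1])co1>>CC(=O)O[C:6]1=[CH:7][CH2:9][C@H:4](Cc2ccoc2)[O:1][CH2:8]1`. C6 carries the acetoxy group. C6 also sits between two alkene carbons: C8, a methylene end, and C7, which leads on to the methylene end C9. C4 is the aldehyde carbon, double-bonded to O1. Next to C4 stands a methylene group, and that group leads to the furan ring.

Now I read off the changes. C9-C4 forms. C8-O1 forms. So two bonds form, and the product ring has six atoms. C7-C6 gains double-bond character. C9-C7 drops to a single bond. C6-C8 drops to a single bond. C4-O1 drops to a single bond. The step drawn here, read from left to right, is a hetero-Diels-Alder reaction of a diene with a heterodienophile.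

What should this cost? The forecaster reasoned that the acetoxy oxygen would donate into the diene. It judged that C8 bonding to O1 would leave that help largely unused. It thought an uncatalysed aldehyde would be a poor partner. The forecaster argued that the carbonyl pi bond would be strong. It expected a thermal barrier above that of an all-carbon cycloaddition. It reasoned that exchanging pi bonds for two sigma bonds would release energy. It thought the new carbon-oxygen sigma bond would repay less than in the all-carbon case. Lost conjugation between the enol ester and the former diene should temper that release.

I need a number now. The level is ωB97M-V/def2-TZVP//B3LYP-D3(BJ)/def2-SVP in the gas phase, the energies are given in electronic energy and a barrier is counted from the separated molecules, unless something else is named. This step's numbers are for its exo transition state. The calculation gives a barrier that comes to 25.7 kcal/mol above the separated molecules, in electronic energy at ωB97M-V/def2-TZVP//B3LYP-D3(BJ)/def2-SVP in the gas phase. The blind forecast of 32.0 kcal/mol for the barrier in electronic energy above the separated molecules at ωB97M-V/def2-TZVP//B3LYP-D3(BJ)/def2-SVP in the gas phase lies 6.3 kcal/mol over the calculated value.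

I commit to that saddle point and change the kind of energy, one term at a time. Zero-point energy comes first, and I write down a barrier that comes to 27.6 kcal/mol above the separated molecules, in electronic energy with zero-point energy at ωB97M-V/def2-TZVP//B3LYP-D3(BJ)/def2-SVP in the gas phase. The enthalpy of activation is the enthalpy of the saddle point minus that of the separated molecules. For this step I have a barrier that comes to 26.7 kcal/mol above the separated molecules, in enthalpy at ωB97M-V/def2-TZVP//B3LYP-D3(BJ)/def2-SVP in the gas phase. Free energy brings a barrier that comes to 41.5 kcal/mol above the separated molecules, in free energy (harmonic, 1 atm) at ωB97M-V/def2-TZVP//B3LYP-D3(BJ)/def2-SVP in the gas phase. Treating the low modes brings a barrier that comes to 42.3 kcal/mol above the separated molecules, in free energy (low modes after Grimme, 1 atm) at ωB97M-V/def2-TZVP//B3LYP-D3(BJ)/def2-SVP in the gas phase. The standard state is the last switch, and I note a barrier that comes to 40.4 kcal/mol above the separated molecules, in free energy (low modes after Grimme, 1 M) at ωB97M-V/def2-TZVP//B3LYP-D3(BJ)/def2-SVP in the gas phase.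

Next I keep the geometries and change the method. One set of structures, the saddle point and the minima on both sides as optimised at B3LYP-D3(BJ)/def2-SVP, gives a barrier in electronic energy above the separated molecules in the gas phase of 20.9 kcal/mol at B3LYP-D3(BJ)/def2-SVP, 27.4 kcal/mol at B3LYP/6-31G(d), 18.7 kcal/mol at B3LYP-D3(BJ)/6-31G(d), 19.2 kcal/mol at PBE0-D3(BJ)/def2-SVP and 25.7 kcal/mol at ωB97M-V/def2-TZVP.

The medium is the last thing I vary. At B3LYP-D3(BJ)/def2-SVP, in electronic energy, a conductor-like polarizable continuum model of acetonitrile in place of the gas phase raises the barrier, counted from the separated molecules, by 1.1 kcal/mol.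

Where does the step lead? The path ends with a -23.5 kcal/mol reaction energy between the minima at the two ends of the path, in electronic energy at ωB97M-V/def2-TZVP//B3LYP-D3(BJ)/def2-SVP in the gas phase. The two sides have a -28.9 kcal/mol reaction energy between the separate, relaxed molecules of the two sides, in electronic energy at ωB97M-V/def2-TZVP//B3LYP-D3(BJ)/def2-SVP in the gas phase. The blind forecast of -17.0 kcal/mol for the reaction energy in electronic energy between the separate, relaxed molecules of the two sides at ωB97M-V/def2-TZVP//B3LYP-D3(BJ)/def2-SVP in the gas phase lies 11.9 kcal/mol over the calculated value.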